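`C[CH:7](C)C.N[C:4](=[C:1]=[NH:5])[CH:9]=[O:3]`

How much does the barrier of this step depend on the level of theory?

Start with the bonds. C7-C1 forms and O3-H7 forms, while C7-H7 breaks. C7 and H7 come from `C[CH:7](C)C`, and C1 and O3 belong to `[NH:5]=[C:1]=[C:4](N)[CH:9]=[O:3]`. In that second molecule, C1 is bonded to N5 and C4, and C4 carries an amino group and C9, the carbon of the carbonyl group. On the way to `[H]/[N:5]=[C:1](\[C:4](N)=[CH:9]/[OH:3])[C:7](C)(C)C`, C9-O3 drops to a single bond, C1-C4 drops to a single bond and C4-C9 rises to a double bond. At the saddle point, six of the seven named atoms form a ring: C7, C1, C4, C9, O3 and H7. C1-N5 lies outside it.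

The saddle point and the minima on both sides were optimised at B3LYP-D3(BJ)/def2-SVP. The two other levels, B3LYP/def2-SVP and ωB97M-V/def2-TZVP, are single points on those geometries. Three questions are open. How high is the barrier at the geometry's own level? What does each single point give? How large is each shift, and in which direction?

For the energies, the level is B3LYP-D3(BJ)/def2-SVP in the gas phase and the energies are given in electronic energy, unless something else is named; a barrier is counted from the separated molecules. The calculation finds a barrier of 49.5 kcal/mol in electronic energy above the separated molecules at B3LYP-D3(BJ)/def2-SVP in the gas phase. The next single point yields a barrier of 58.3 kcal/mol in electronic energy above the separated molecules at B3LYP/def2-SVP//B3LYP-D3(BJ)/def2-SVP in the gas phase. The one that changes functional and basis set alike comes to a barrier of 53.8 kcal/mol in electronic energy above the separated molecules at ωB97M-V/def2-TZVP//B3LYP-D3(BJ)/def2-SVP in the gas phase.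

Now the shifts, in the same order. Going from B3LYP-D3(BJ)/def2-SVP to B3LYP/def2-SVP//B3LYP-D3(BJ)/def2-SVP, in electronic energy in the gas phase, raises the barrier, counted from the separated molecules, by 8.8 kcal/mol. For the remaining single point, going from B3LYP-D3(BJ)/def2-SVP to ωB97M-V/def2-TZVP//B3LYP-D3(BJ)/def2-SVP, in electronic energy in the gas phase, raises the barrier, counted from the separated molecules, by 4.3 kcal/mol.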